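`[cH:9]1[c:3]2c(cc[cH:6][c:10]2-[c:5]2[cH:4]c(N3CCc4ccccc4C3)c(c3[c:7]2[CH2:2]SCC3)C#N)ccc1`

A: This molecule holds a naphthalene and a benzene ring, joined by the single bond C10-C5: `[cH:9]1[c:3]2c(cc[cH:6][c:10]2-[c:5]2[cH:4]c(N3CCc4ccccc4C3)c(c3[c:7]2[CH2:2]SCC3)C#N)ccc1`.

B: What else hangs on the benzene ring?

A: Going round from C5, we pass C4 and reach a carbon bearing the nitrogen of a tetrahydroisoquinoline. That unit is itself a benzene ring fused to a saturated ring, and its nitrogen sits in the saturated part. The following carbon bears a cyano group. The last two carbons, one of them C7, share a fused saturated ring with a sulfur atom in it. The naphthalene carries no further group.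

B: Where do the geometries in this walk come from?

A: The neural network potential OrbMol v2 yielded both energies and geometries.

B: And what moves?

A: What happens here is a turn around the bond between two aromatic rings, through the flat form.

B: Which atoms stand on either side of C10-C5?

A: Next to the axis, C3 belongs to a fused ring, C6 bears a hydrogen, C7 belongs to a fused ring and C4 bears a hydrogen.

B: How do those atoms pair up when the two rings pass?

A: In the flat form C3 lines up with C4, and C6 with C7. Now look at the hydrogens involved. H9 sits on the carbon beside C3, H6 on C6, H4 on C4, and H2 on the methylene group between C7 and the sulfur.

B: Do the two ring systems really reach one plane, and how far apart do they stand before and after?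

A: The angle between the two ring planes reads 3° at the top, against about 70° at the outset and about 70° at the finish. The dihedral angle C3-C10-C5-C7 measures -178° at the top.

B: Does the bond between them stretch, and does the angle at C5 open?

A: C10-C5 moves from 1.49 Å at the outset to 1.50 Å at the top and to 1.49 Å at the finish. The angle C10-C5-C4 runs from 118° through 119° at the top to 119°.

B: How near do those hydrogen pairs come?

A: Where C3 passes C4, the nearest approach is H9···H4 at 1.87 Å. Where C6 passes C7, H6···H2 closes to 1.76 Å at the top.

B: What level of calculation does the method stand in for?

A: The potential was built to copy ωB97M-V/def2-TZVPD.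

B: Then how high is the climb?

A: Barriers count from the first minimum, as gas-phase electronic energy. The passage meets a barrier of 25.0 kcal/mol. The path was followed from one initial conformer.

B: How do the two ends compare?

A: End minus start comes to 0.8 kcal/mol, and the two count as level.

B: And the other way through?

A: The passage with C3 facing C7 was not computed.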